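`COC(=O)[C:5]1=[C:7](c2ccccc2)[CH2:9][C:3](=[O:2])[CH2:1]1`

Two bonds have to break in this step, C9-C3 and C1-C3, and no bond is drawn as forming: `COC(=O)[C:5]1=[C:7](c2ccccc2)[CH2:9][C:3](=[O:2])[CH2:1]1>>COC(=O)[C:5]([C:7](c1ccccc1)=[CH2:9])=[CH2:1].[C-:3]#[O+:2]`. Both of them join the carbonyl carbon C3 to its neighbours in the ring of the reactant `COC(=O)[C:5]1=[C:7](c2ccccc2)[CH2:9][C:3](=[O:2])[CH2:1]1`. That ring has five atoms, C1, C3, C9, C7 and C5, and C1 and C9 are its two methylene carbons. The ester group stands on C5 and the phenyl group on C7, and neither group has a bond that is drawn as changing.

Once C3 has lost both ring neighbours, it leaves with O2 as carbon monoxide, `[C-:3]#[O+:2]`, drawn with a negative formal charge on C3 and a positive one on O2. C3-O2 rises to a triple bond, while in the remaining chain, C9-C7 and C5-C1 rise to double bonds and C7-C5 drops to a single bond, which gives the diene `[CH2:1]=[C:5]([C:7](=[CH2:9])c1ccccc1)C(=O)OC`, with C1 and C9 as its two terminal carbons. The step drawn here, read from left to right, is a cheletropic loss of carbon monoxide from a cyclic ketone to a diene.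

The drawing fixes which bonds change, and it gives no height for the path between the two sides. The saddle point and the minima on both sides were optimised at B3LYP-D3(BJ)/def2-SVP, and each further level is a single point on those geometries. How high does the saddle point lie above the reactant? What does B3LYP/def2-SVP do to that height, and what does B3LYP-D3(BJ)/6-31G(d) do? And what energy separates the reactant from the diene and carbon monoxide?

The level is B3LYP-D3(BJ)/def2-SVP in the gas phase and the energies are given in electronic energy, unless something else is named; a barrier is counted from the reactant at its lowest located minimum. Start with the single point that keeps the basis set of the geometry's own level. In electronic energy in the gas phase, the change from B3LYP-D3(BJ)/def2-SVP to B3LYP/def2-SVP//B3LYP-D3(BJ)/def2-SVP raises the barrier, counted from the reactant at its lowest located minimum, by 2.7 kcal/mol. The other single point changes the basis set. In electronic energy in the gas phase, the change from B3LYP-D3(BJ)/def2-SVP to B3LYP-D3(BJ)/6-31G(d)//B3LYP-D3(BJ)/def2-SVP lowers the barrier, counted from the reactant at its lowest located minimum, by 2.0 kcal/mol.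

Now the barriers themselves, with the geometry's own level at the head of the series. With the saddle point and the minima on both sides kept as optimised at B3LYP-D3(BJ)/def2-SVP, the barrier in electronic energy above the reactant at its lowest located minimum in the gas phase comes to 54.4 kcal/mol at B3LYP-D3(BJ)/def2-SVP, 57.1 kcal/mol at B3LYP/def2-SVP and 52.5 kcal/mol at B3LYP-D3(BJ)/6-31G(d).

The two ends of the step remain, taken in the same order of levels. The diene and carbon monoxide stand against the reactant with a 32.4 kcal/mol reaction energy in electronic energy between the separate, relaxed molecules of the two sides at B3LYP-D3(BJ)/def2-SVP in the gas phase. Next comes a 29.9 kcal/mol reaction energy in electronic energy between the separate, relaxed molecules of the two sides at B3LYP/def2-SVP//B3LYP-D3(BJ)/def2-SVP in the gas phase. The series closes with a 32.0 kcal/mol reaction energy in electronic energy between the separate, relaxed molecules of the two sides at B3LYP-D3(BJ)/6-31G(d)//B3LYP-D3(BJ)/def2-SVP in the gas phase. Outside that comparison, ωB97M-V/def2-TZVP, which benchmarks usually find more accurate, gives this step a reaction energy of +25.4 kcal/mol on the same geometries.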